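`C[C:2](/[CH:1]=[N:4]\N)=[C:3](/C)N`

Four atoms carry the whole change: C1, C2, C3 and N4, and at the saddle point they form a ring of four atoms. The starting material is `C/C(N)=C(C)\C=N/N`, an open chain; with labels it reads `C[C:2](/[CH:1]=[N:4]\N)=[C:3](/C)N`. C3 bears a methyl group and an amino group and is drawn with a double bond to C2. C2 carries a methyl group of its own and a single bond to C1. C1 is drawn with a double bond to N4, and N4 holds a second amino group.

The product is `C[C:2]1=[CH:1][N:4](N)[C@@:3]1(C)N`. Reading one drawing against the other gives the list of changes. C3-N4 forms, the one new bond of the step, and it closes the chain. C3-C2 drops to a single bond. C2-C1 rises to a double bond. C1-N4 drops to a single bond. Nothing breaks. C3 ends up with four single bonds, to C2, to N4, to its methyl group and to its amino group.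

For somebody who only wants to know whether this closure is worth planning around, the number that counts is the barrier, and a barrier always belongs to some level of theory. How high is the climb at the level where the structures were optimised? What do the other levels give on those same structures? Where does the product end of the path lie? One remark on conventions comes before any energy: unless something else is named, an energy here is an electronic energy at B3LYP-D3(BJ)/def2-SVP in the gas phase, and a barrier is counted from the minimum at the reactant end of the path.

Now the barriers, level by level: on the geometries optimised at B3LYP-D3(BJ)/def2-SVP, the saddle point's and those of the minima on both sides, the barrier in electronic energy above the minimum at the reactant end of the path in the gas phase comes to 52.7 kcal/mol at B3LYP-D3(BJ)/def2-SVP, 53.0 kcal/mol at B3LYP/def2-SVP, 56.0 kcal/mol at M06-2X/def2-TZVP and 53.0 kcal/mol at ωB97M-V/def2-TZVP.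

The reaction energy comes next. The geometry's own level gives a reaction energy of 21.8 kcal/mol in electronic energy between the minima at the two ends of the path at B3LYP-D3(BJ)/def2-SVP in the gas phase. Leaving out the dispersion term gives a reaction energy of 21.3 kcal/mol in electronic energy between the minima at the two ends of the path at B3LYP/def2-SVP//B3LYP-D3(BJ)/def2-SVP in the gas phase. The next level in the series yields a reaction energy of 20.0 kcal/mol in electronic energy between the minima at the two ends of the path at M06-2X/def2-TZVP//B3LYP-D3(BJ)/def2-SVP in the gas phase. The final level in the series yields a reaction energy of 17.9 kcal/mol in electronic energy between the minima at the two ends of the path at ωB97M-V/def2-TZVP//B3LYP-D3(BJ)/def2-SVP in the gas phase.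

What remains is how each barrier stands against that of the geometry's own level. On the dispersion term, at B3LYP-D3(BJ)/def2-SVP, in electronic energy, the D3(BJ) dispersion term moves the barrier, counted from the minimum at the reactant end of the path, by 0.3 kcal/mol, which counts as about the same. Then, set against B3LYP-D3(BJ)/def2-SVP, M06-2X/def2-TZVP//B3LYP-D3(BJ)/def2-SVP raises the barrier, counted from the minimum at the reactant end of the path, by 3.3 kcal/mol, both in electronic energy in the gas phase. Finally, set against B3LYP-D3(BJ)/def2-SVP, ωB97M-V/def2-TZVP//B3LYP-D3(BJ)/def2-SVP moves the barrier, counted from the minimum at the reactant end of the path, by 0.3 kcal/mol, which counts as about the same, both in electronic energy in the gas phase.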